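What sits on the atoms that react? The step as drawn is `COC(=O)[C:9]1=[C:7](N(C)C(C)=O)[C@@H:3]2O[C@H:2]1[CH:5]=[CH:4]2>>COC(=O)[c:9]1[c:7](N(C)C(C)=O)[cH:3]o[cH:2]1.[CH:4]#[CH:5]`. C3-C4 and C2-C5 are the two bonds that break, and each of the four carbons in them carries one hydrogen and no other group. The groups stand one atom away: C3 is bonded to C7, which holds a nitrogen bearing a methyl and an acetyl group, and C2 is bonded to C9, which holds the methyl ester. An oxygen bridges C2 and C3. C4 and C5 share a double bond, and they leave as a molecule of two carbons joined by a triple bond, while the five-membered ring of oxygen, C2, C3, C7 and C9 remains as the ring of the product. As drawn, from left to right, this step is a retro-Diels-Alder loss of an alkyne from a 7-oxanorbornadiene to a furan.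

What has to be known next? The saddle point and the minima on both sides were optimised at B3LYP-D3(BJ)/def2-SVP in gas phase, and every other level here is a single point on those structures. Energies are given in electronic energy at B3LYP-D3(BJ)/def2-SVP in the gas phase, unless something else is named, and a barrier is counted from the reactant at its lowest located minimum.

How high is the climb to the saddle point, and how far does the number differ from level to level? For the optimised structures the calculation finds a 41.6 kcal/mol barrier in electronic energy above the reactant at its lowest located minimum at B3LYP-D3(BJ)/def2-SVP in the gas phase. What does a single point report? One of them yields a 42.1 kcal/mol barrier in electronic energy above the reactant at its lowest located minimum at B3LYP/def2-SVP//B3LYP-D3(BJ)/def2-SVP in the gas phase. And a third level? That single point comes to a 43.8 kcal/mol barrier in electronic energy above the reactant at its lowest located minimum at B3LYP-D3(BJ)/6-31G(d)//B3LYP-D3(BJ)/def2-SVP in the gas phase.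

What about the two ends of the step, with the products apart? The optimised structures give a 20.8 kcal/mol reaction energy in electronic energy between the separate, relaxed molecules of the two sides at B3LYP-D3(BJ)/def2-SVP in the gas phase. The first single point yields a 15.7 kcal/mol reaction energy in electronic energy between the separate, relaxed molecules of the two sides at B3LYP/def2-SVP//B3LYP-D3(BJ)/def2-SVP in the gas phase. The other comes to a 24.1 kcal/mol reaction energy in electronic energy between the separate, relaxed molecules of the two sides at B3LYP-D3(BJ)/6-31G(d)//B3LYP-D3(BJ)/def2-SVP in the gas phase.

A sceptic still asks how large each gap from the geometry's own level is. Going from B3LYP-D3(BJ)/def2-SVP to B3LYP/def2-SVP//B3LYP-D3(BJ)/def2-SVP, in electronic energy in the gas phase, moves the barrier, counted from the reactant at its lowest located minimum, by 0.5 kcal/mol, which counts as about the same. The remaining single point comes next. Going from B3LYP-D3(BJ)/def2-SVP to B3LYP-D3(BJ)/6-31G(d)//B3LYP-D3(BJ)/def2-SVP, in electronic energy in the gas phase, raises the barrier, counted from the reactant at its lowest located minimum, by 2.2 kcal/mol.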